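`CC(C)[N:4]=[N+:6]=[N-:9].COC(=O)C[C:2]#[CH:8]>>COC(=O)C[c:2]1[n:4](C(C)C)[n:6][n:9][cH:8]1`

`N#CC[N:4]=[N+:6]=[N-:9].COC(=O)C[C:2]#[CH:8]>>COC(=O)C[c:2]1[n:4](CC#N)[n:6][n:9][cH:8]1`

The pair shown is made of two reactions of a single class: from left to right as drawn, a 1,3-dipolar cycloaddition of an azide to an alkyne each time.

Both members start from the same alkyne, whose terminal carbon C8 bears a hydrogen and whose internal carbon C2 bears a methylene group attached to the methyl ester group. On the left-hand side of the isopropyl member and of the cyanomethyl member, this alkyne stands beside a separate azide with the nitrogen chain N4, N6, N9. On the right-hand side of each stands a single molecule containing a five-membered ring, in which C2, N4, N6, N9 and C8 are linked in that sequence and C8 closes back onto C2. The right-hand side has two bonds that the left-hand side lacks: N4-C2 and N9-C8 are new bonds. Gone are the triple bond between C2 and C8 and the cumulated double bonds of the nitrogen chain. The formal charges on N6 and N9 are gone as well. The one group that changes is the substituent on N4: isopropyl in the isopropyl member, cyanomethyl in the cyanomethyl member. On both sides it sits directly on N4, an atom whose bonds change. On the right-hand side, that attachment places it next to C2 and N6. In the cyanomethyl member, the cyano group stands further off, joined to N4 through a methylene carbon.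

The four numbers rest on the structures optimised at B3LYP-D3(BJ)/def2-SVP, on which the harmonic frequencies are computed at the same level; either member's reaction energy is a difference between the separate, relaxed molecules of the two sides: right-hand side less left-hand side; a difference of 1.0 kcal/mol or less is too close to call; above that, the lower reaction energy is the more negative or less positive one; the level B3LYP-D3(BJ)/def2-SVP and the gas phase are common to the four reaction energies; the zero-point-corrected energy of a molecule is its electronic energy together with what its harmonic vibrations hold at absolute zero.

In electronic energy, -77.9 kcal/mol is computed as the reaction energy of the isopropyl member, -79.7 kcal/mol as that of the cyanomethyl member; the two differ by 1.8 kcal/mol, with the cyanomethyl member the lower.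

Taken in the zero-point-corrected energy, the reaction energy is -72.5 kcal/mol in the isopropyl member's case and -74.3 kcal/mol in the cyanomethyl member's; the difference comes to 1.8 kcal/mol, and the lower value belongs to the cyanomethyl member.

The difference, the cyanomethyl member's reaction energy less the isopropyl member's, is itself a reaction energy: that of a formal exchange, the cyanomethyl member's reaction run forwards and the isopropyl member's run backwards.

Between electronic energy and the zero-point-corrected energy the shifts in reaction energy are +5.4 kcal/mol for the isopropyl member, +5.4 kcal/mol for the cyanomethyl member; the difference is -1.8 kcal/mol both times: unchanged to the tenth.

For this class the count runs over 420 pairs, which draw on 327 reactions: signs aside, the median is 5.0 kcal/mol for a reaction energy's shift and 0.1 kcal/mol for a difference's change, and 0.3 kcal/mol bounds the change in eight pairs out of ten; 264 pairs can be ranked in electronic energy, and in the zero-point-corrected energy the ranking is unchanged in 255, reversed in none and lost, as too close, in 9; this pair is part of that count.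

If a further pair from the class is to be judged, the difference in the zero-point-corrected energy can be put equal to the one in electronic energy, a rule that is off by 0.3 kcal/mol or less eight times out of ten; the ranking is kept in 255 of 264 ranked pairs; single reaction energies are shifted at least twice as much, 5.0 kcal/mol against 0.1 kcal/mol in the median; what is measured is the change of the kind of energy, not the error of the harmonic treatment.

In this pair the difference is the same to the tenth at both settings, within the rule's 0.3 kcal/mol; the cyanomethyl member stays the lower member, in electronic energy and in the zero-point-corrected energy.

How often such an estimate holds was counted on some computed cases of the class; for further cases it may hold less often.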